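I look at the drawing first: `[CH:1]#[CH:2].Fc1ccccc1[S:5][OH:3]>>Fc1ccccc1[S@:5]([CH:2]=[CH2:1])=[O:3]`. On the left stands a bare two-carbon unit. C1 and C2 share a triple bond, and each carries one hydrogen and nothing else. Its partner has a benzene ring with fluorine on the ring carbon next to the one that holds S5. S5 carries O3, and O3 carries H3. The fluorinated ring is the one group next to the reacting sulfur. On the right, C2 is bound to S5, C1 carries the former H3, and O3 stays on S5 with a double bond drawn. I count the changes. Two bonds form: C1-H3 and C2-S5. One breaks: O3-H3. C1-C2 is drawn triple on the left and double on the right.

The step drawn here, read from left to right, is a syn addition of a sulfenic acid to an alkyne over five centres, giving the vinyl sulfoxide.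

I want the height of the saddle point between these two ends. How high is it? Counted from what? What happens to the number when the level changes on the same structures?

I fix the terms before I answer. Energies are given in electronic energy at ωB97M-V/def2-TZVP//B3LYP-D3(BJ)/def2-SVP in the gas phase and a barrier is counted from the separated molecules, unless something else is named. The calculation gives a barrier of 13.2 kcal/mol at ωB97M-V/def2-TZVP//B3LYP-D3(BJ)/def2-SVP in the gas phase, in electronic energy, above the separated molecules.

Now the zero. The two molecules also form a complex, and that minimum is a starting point of its own. That complex gives the same saddle point a barrier of 18.9 kcal/mol at ωB97M-V/def2-TZVP//B3LYP-D3(BJ)/def2-SVP in the gas phase, in electronic energy, above the complex of the two partners. I compare the two zeros once more, now at the level of the geometry. Counted from the complex of the two partners the barrier in electronic energy at B3LYP-D3(BJ)/def2-SVP in the gas phase is 7.4 kcal/mol higher than counted from the separated molecules. The depth of the complex is no sharp number here: in a double-zeta basis close partners borrow each other's basis functions, and that lowers both the complex and the transition state by a few kcal/mol against the separated molecules.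

Now I leave the zero alone and hold the structures still. Only the method for the energy changes. Level after level on the same structures (the saddle point and the minima on both sides, from B3LYP-D3(BJ)/def2-SVP), the barrier in electronic energy above the separated molecules in the gas phase reads 7.7 kcal/mol at B3LYP-D3(BJ)/def2-SVP, 16.2 kcal/mol at M06-2X/6-311+G(d,p), 13.0 kcal/mol at ωB97X-D/def2-TZVP and 13.2 kcal/mol at ωB97M-V/def2-TZVP. Next I take the shifts against the level of the geometry, one at a time. Set against B3LYP-D3(BJ)/def2-SVP, M06-2X/6-311+G(d,p)//B3LYP-D3(BJ)/def2-SVP raises the barrier, counted from the separated molecules, by 8.5 kcal/mol; both barriers are in electronic energy in the gas phase. Set against B3LYP-D3(BJ)/def2-SVP, ωB97X-D/def2-TZVP//B3LYP-D3(BJ)/def2-SVP raises the barrier, counted from the separated molecules, by 5.3 kcal/mol; both barriers are in electronic energy in the gas phase.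

Where does the step lead? It ends at the vinyl sulfoxide, `C=C[S@](=O)c1ccccc1F`. The step has a reaction energy of -25.4 kcal/mol at ωB97M-V/def2-TZVP//B3LYP-D3(BJ)/def2-SVP in the gas phase, in electronic energy, between the minima at the two ends of the path. It also has a reaction energy of -19.6 kcal/mol at B3LYP-D3(BJ)/def2-SVP in the gas phase, in electronic energy, between the minima at the two ends of the path.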